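`O=[C:5]([N:6]=[N+:4]=[N-:9])[C:3]1(C2OCCO2)CCC1>>[N:9]#[N:4].O=[C:5]=[N:6][C:3]1(C2OCCO2)CCC1`

`N#Cc1cccc([C:3]2([C:5](=O)[N:6]=[N+:4]=[N-:9])CCC2)c1>>N#Cc1cccc([C:3]2([N:6]=[C:5]=O)CCC2)c1.[N:4]#[N:9]`

Taken from left to right as drawn, the one reaction is a Curtius rearrangement and so is the other.

The 1,3-dioxolan-2-yl member and the 3-cyanophenyl member share a four-membered carbon ring, present on both sides of the arrow. The left-hand side of each member is one molecule, an acyl azide: the ring carbon C3 carries the carbonyl carbon C5, and C5 carries the azide chain, with N6 bound to C5, N4 in the middle and N9 at the end. The right-hand side of each member is two molecules, an isocyanate and dinitrogen. In the isocyanate, C3 carries N6, and N6 is bound to C5. The dinitrogen consists of N4 and N9.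

The bond changes are alike in both members. C3-N6 forms, a bond absent from the left-hand side. C3-C5 breaks and N6-N4 breaks, and neither stands on the right-hand side. C5-N6 rises to a double bond. N4-N9, drawn double on the left, rises to a triple bond.

One group is changed from one member to the other, and it is the group on C3. In the 1,3-dioxolan-2-yl member it is a 1,3-dioxolan-2-yl group, bound through the carbon between its two oxygens. In the 3-cyanophenyl member it is a 3-cyanophenyl group, bound through a ring carbon, with the cyano group meta to C3. This group sits directly on C3, an atom whose bonds change: beside C5 on the left-hand side and beside N6 on the right-hand side.

The structures of reactants and products were optimised once, in the gas phase, and both media use them; a difference of 1.0 kcal/mol or less is too close to call; above that, the lower reaction energy is the more negative or less positive one; one definition serves both members: right-hand side less left-hand side, taken between the separate, relaxed molecules of the two sides; neither the kind of energy nor the level changes: each number is an electronic reaction energy at B3LYP-D3(BJ)/def2-SVP.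

For the reaction energy in the gas phase the calculation returns -48.7 kcal/mol for the 1,3-dioxolan-2-yl member and -43.3 kcal/mol for the 3-cyanophenyl member; the two differ by 5.4 kcal/mol, with the 1,3-dioxolan-2-yl member the lower.

Taken in a conductor-like polarizable continuum model of toluene, the reaction energy is -47.9 kcal/mol in the 1,3-dioxolan-2-yl member's case and -43.0 kcal/mol in the 3-cyanophenyl member's: a difference of 4.9 kcal/mol, and the 1,3-dioxolan-2-yl member lies lower.

The difference, the 3-cyanophenyl member's reaction energy less the 1,3-dioxolan-2-yl member's, is itself a reaction energy: that of a formal exchange, the 3-cyanophenyl member's reaction run forwards and the 1,3-dioxolan-2-yl member's run backwards.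

The 1,3-dioxolan-2-yl member's reaction energy shifts by +0.8 kcal/mol between the gas phase and the conductor-like model of toluene; the 3-cyanophenyl member's shifts by +0.3 kcal/mol; with its sign, the difference is +5.4 kcal/mol before and +4.9 kcal/mol after the change, 0.5 kcal/mol apart.

From 203 reactions of this class 297 pairs were formed and counted: a pair's difference changes by a median of 0.2 kcal/mol, against 0.3 kcal/mol for a reaction energy alone, both as sizes; in eight pairs out of ten the change is 0.5 kcal/mol or less; a lower member can be named in the gas phase in 148 pairs: in the conductor-like model of toluene the same member is lower in 139, the other in none, and the call is too close in 9; this pair was itself counted.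

If the pair is a new one of this class, no correction is applied: the difference in the gas phase is taken over in the conductor-like model of toluene, and eight times out of ten that misses by 0.5 kcal/mol or less; the ranking is kept in 139 of 148 ranked pairs; the 0.2 kcal/mol of a difference compares with 0.3 kcal/mol for a reaction energy on its own: larger, though not double; the accuracy of the continuum model is not what these counts test.

For this pair the rule is off by 0.5 kcal/mol, a miss within the 0.5 kcal/mol that covers eight pairs in ten; the 1,3-dioxolan-2-yl member stays the lower member, in the gas phase and in the conductor-like model of toluene.

How often such an estimate holds was counted on some computed cases of the class; for further cases it may hold less often.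

On the same geometries the more reliable ωB97M-V/def2-TZVP gives gas-phase reaction energies of -58.1 kcal/mol for the 1,3-dioxolan-2-yl member and -52.6 kcal/mol for the 3-cyanophenyl member.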